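Look at the two molecules as drawn before you think of any energy. The first is `Cl[C:4]#[N+:1][O-:8]`: C4 carries a chlorine, N1 sits in the middle with a formal positive charge, and O8 at the end has the negative one. The second is `CC/[CH:3]=[CH:7]/C=O`: C3 bears an ethyl group and C7 bears the aldehyde group. What must happen to reach `CC[C@@H:3]1[C:4](Cl)=[N:1][O:8][C@H:7]1C=O`? C4-C3 forms and O8-C7 forms, and the reacting atoms make a ring of five at the transition state, with the aldehyde's carbonyl group s-cis to the reacting C3-C7 double bond.

How high would you place the barrier from the structures alone? The forecaster reasoned that the aldehyde group leaves the alkene short of electrons. It reasoned that the chlorine on the dipole should make that partner especially reactive. The ethyl group and some conjugation given up by the enal were expected to cost a little. The barrier should then lie below that of an alkene without such a group. For the reaction energy, the forecaster argued that pi bonding would be traded for two new sigma bonds in an almost relaxed ring. It thought that the conjugation given up by the aldehyde would trim the release slightly.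

Now you need a convention: the level is ωB97M-V/def2-TZVP//B3LYP-D3(BJ)/def2-SVP in the gas phase and the energies are given in electronic energy, unless something else is named; a barrier is counted from the separated molecules. For this saddle point the calculation gives an 8.9 kcal/mol barrier in electronic energy above the separated molecules at ωB97M-V/def2-TZVP//B3LYP-D3(BJ)/def2-SVP in the gas phase. On that height, the blind forecast of 11.0 kcal/mol for the barrier in electronic energy above the separated molecules at ωB97M-V/def2-TZVP//B3LYP-D3(BJ)/def2-SVP in the gas phase was 2.1 kcal/mol too high. The product side comes out with a -56.5 kcal/mol reaction energy in electronic energy between the separate, relaxed molecules of the two sides at ωB97M-V/def2-TZVP//B3LYP-D3(BJ)/def2-SVP in the gas phase. The blind forecast of -47.0 kcal/mol for the reaction energy in electronic energy between the separate, relaxed molecules of the two sides at ωB97M-V/def2-TZVP//B3LYP-D3(BJ)/def2-SVP in the gas phase was 9.5 kcal/mol too high.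

From where else can you count? The two partners form a complex on their way in, and from that starting point you find an 11.7 kcal/mol barrier in electronic energy above the complex of the two partners at ωB97M-V/def2-TZVP//B3LYP-D3(BJ)/def2-SVP in the gas phase. At the geometry's own level, counted from the complex of the two partners the barrier in electronic energy at B3LYP-D3(BJ)/def2-SVP in the gas phase is 4.6 kcal/mol higher than counted from the separated molecules. Keep basis-set superposition in mind: with a double-zeta basis, partners that sit close use each other's basis functions, so the complex and the saddle point both come out a few kcal/mol too low relative to the separated molecules.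

What do other levels make of the same geometries? Set side by side, with the saddle point and the minima on both sides kept as optimised at B3LYP-D3(BJ)/def2-SVP, the barrier in electronic energy above the separated molecules in the gas phase comes to 3.2 kcal/mol at B3LYP-D3(BJ)/def2-SVP, 6.5 kcal/mol at B3LYP-D3(BJ)/def2-TZVP, 7.3 kcal/mol at M06-2X/6-31G(d), 11.3 kcal/mol at ωB97X-D/def2-TZVP and 8.9 kcal/mol at ωB97M-V/def2-TZVP. Against the geometry's own level, going from B3LYP-D3(BJ)/def2-SVP to B3LYP-D3(BJ)/def2-TZVP//B3LYP-D3(BJ)/def2-SVP, in electronic energy in the gas phase, raises the barrier, counted from the separated molecules, by 3.3 kcal/mol. With another functional, going from B3LYP-D3(BJ)/def2-SVP to M06-2X/6-31G(d)//B3LYP-D3(BJ)/def2-SVP, in electronic energy in the gas phase, raises the barrier, counted from the separated molecules, by 4.1 kcal/mol. And finally, going from B3LYP-D3(BJ)/def2-SVP to ωB97X-D/def2-TZVP//B3LYP-D3(BJ)/def2-SVP, in electronic energy in the gas phase, raises the barrier, counted from the separated molecules, by 8.1 kcal/mol.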